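`C[SiH:8](C)[O:2]/[C:1](C(F)(F)F)=[CH:4]\[C:5](C(F)F)=[O:6]`

A trifluoromethyl group sits on C1 and a difluoromethyl group on C5 in the step `C[SiH:8](C)[O:2]/[C:1](C(F)(F)F)=[CH:4]\[C:5](C(F)F)=[O:6]>>C[SiH:8](C)[O:6]/[C:5](C(F)F)=[CH:4]\[C:1](C(F)(F)F)=[O:2]`. As drawn, from left to right, this step is a 1,5-shift of a silyl group between the two oxygens of a silyl enol ether of a 1,3-dicarbonyl compound. Si8 is the silicon of a dimethylsilyl group: it carries two methyl groups and one hydrogen, and its fourth bond goes to O2. O2 is in turn bonded to C1, which also bears the trifluoromethyl group and is doubly bonded to C4. C4 carries one hydrogen and has a single bond to C5. C5 bears the difluoromethyl group and is doubly bonded to O6, a carbonyl oxygen with no silicon on it. The reacting chain runs O2, C1, C4, C5, O6, five atoms in a row, with silicon on one end and a bare oxygen on the other; neither drawn molecule contains a ring. Two bonds at silicon change: O6-Si8 forms and O2-Si8 breaks. Si8 keeps its two methyl groups and its hydrogen. Along the chain, the pattern of single and double bonds is exchanged: C5-C4 rises to a double bond, C1-O2 rises to a double bond, O6-C5 drops to a single bond, and C4-C1 drops to a single bond. C4 keeps its hydrogen, and each fluorinated group stays on its carbon. In the product `C[SiH:8](C)[O:6]/[C:5](=[CH:4]\[C:1](=[O:2])C(F)(F)F)C(F)F`, silicon stands on O6, C5 with its difluoromethyl group is the enol carbon of the silyl enol ether, and C1 with its trifluoromethyl group is the carbonyl carbon. Electronic energies in the gas phase, barriers from the reactant at its lowest located minimum; both levels on geometries from B3LYP-D3(BJ)/def2-SVP. 13.6 kcal/mol at M06-2X/def2-TZVP, 11.7 kcal/mol at ωB97M-V/def2-TZVP: this step's barrier moves by -1.9 kcal/mol between the two. Among the 49 steps of its class computed alike the median move is -1.4 kcal/mol; between -1.9 kcal/mol and -0.8 kcal/mol lie eight of ten: this step lies at the lower edge of that span. A next step of this class computed alike: its barrier at M06-2X/def2-TZVP plus the class's median, give or take 0.6 kcal/mol, is what to expect at ωB97M-V/def2-TZVP: it held in eight of ten or more of these steps. For this step the sum is 12.2 kcal/mol and the barrier at ωB97M-V/def2-TZVP 11.7 kcal/mol: 0.5 kcal/mol apart, within the allowance.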